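At the reactant end of the path nothing has moved yet, and the whole change can be read from the drawing: `FC(F)(F)O[CH2:8][C:4][Cl:2]>>FC(F)(F)O/[CH:8]=[CH:4]\[Cl:2]`. The step drawn here, read from left to right, is a 1,2-shift of hydrogen in a singlet carbene.

Take the starting material the way any substrate gets looked over before a reaction is set up. On its own it is `FC(F)(F)O[CH2:8][C:4][Cl:2]`, and the working part of it is a chain of two carbons, C8 and C4. C4 is the carbene carbon. As drawn it has two bonds, one to C8 and one to Cl2, and it carries no hydrogen, so the chlorine stands directly on the carbene centre. C8 is the neighbouring methylene carbon. It holds two hydrogens, one of them H8, along with its bond to C4 and a bond to an oxygen. That oxygen links C8 to a trifluoromethyl group, so the carbon next to the carbene centre is an ether carbon. The oxygen and the three fluorines carry no labels, and the drawing shows none of their bonds changing.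

Now the other end of the path. The product is `FC(F)(F)O/[CH:8]=[CH:4]\[Cl:2]`, an alkene with one hydrogen on each of its two carbons. Beside its hydrogen, C8 holds the oxygen with its trifluoromethyl group. Beside H8, C4 holds Cl2. So the chlorine and the ether oxygen stay on the carbons that held them, and each now stands on one carbon of a double bond.

Between these two structures, H8 is the atom that travels, and it crosses from one carbon to its neighbour. The H8-C8 bond breaks. The H8-C4 bond forms. The C8-C4 bond rises to a double bond. That makes one bond formed and one broken, both to the same hydrogen, with the carbon-carbon link between them. The C4-Cl2 bond is drawn single at both ends of the path. The second hydrogen on C8 stays where it is throughout. A count of the bonds at each carbon closes the reading of the drawing: with the double bond counted as two, C4 goes from two bonds to four, and C8 has four at both ends.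

Energies are electronic, at B3LYP-D3(BJ)/def2-SVP in the gas phase, counted from the minimum at the reactant end of the path; how far a bond has come means the share made of its change in Wiberg bond order between the path's two ends. This step's barrier is 9.3 kcal/mol and its reaction energy -60.0 kcal/mol. The saddle point in numbers: H8-C4 1.40 Å (bond order 0.37) and H8-C8 1.27 Å (bond order 0.52). At the saddle point the two forming and breaking bonds have come 40% of their way on the mean; its class, 74 steps computed alike, has a median of 48%, with eight of ten from 38% to 52%: this step lies inside that span. Halved at the median of their reaction energies, -53.6 kcal/mol, these steps show a median of 44% at the saddle points of the more downhill half and of 51% in the other half: in this class the bonds have come less far at the saddle points of the more downhill steps; this step is of the more downhill half. Three classes computed alike, in the order of their median reaction energies, each with that median and with the median of how far the bonds have come at its saddle points: this step's class, 74 steps: -53.6 kcal/mol, 48%; a [2+2] cycloaddition of two ketenes to a 4-alkylidene beta-lactone (the diketene type), 245 steps: -30.7 kcal/mol, 33%; an electrocyclic ring opening of a cyclobutenone to a vinylketene, 697 steps: -1.1 kcal/mol, 59%. Eight of ten or more of the steps of this step's class keep within 10 points of its median; allow for as much on a next step of the class; less far the more downhill that next step is.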